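`C[CH:1]=[N+:8]=[N-:6].O=[N+]([O-])c1ccc(C[C:3]#[CH:2])cc1`

Two bonds have to be made in this step, C1-C3 and N6-C2. The reaction as drawn is `C[CH:1]=[N+:8]=[N-:6].O=[N+]([O-])c1ccc(C[C:3]#[CH:2])cc1>>C[C@H:1]1[N:8]=[N:6][CH:2]=[C:3]1Cc1ccc([N+](=O)[O-])cc1`. The step drawn here, read from left to right, is a 1,3-dipolar cycloaddition of a diazo compound to an alkyne.

The diazo compound brings the chain C1, N8, N6, in which C1 bears a methyl group and one hydrogen, N8 carries a formal positive charge and N6 a formal negative charge. The alkyne brings C2 and C3: C2 is the terminal carbon with its hydrogen, and C3 bears a methylene group that leads on to a benzene ring with a nitro group in the para position. Joining C1 to C3 and N6 to C2 closes a five-membered ring of C1, N8, N6, C2 and C3. Nothing has to be broken outright, yet bonds inside the partners have to change as well: C1-N8 drops to a single bond, and C3-C2, a triple bond in the alkyne, stands as a double bond in the ring. N8-N6 is drawn as a double bond on both sides of the arrow, and the formal charges on N8 and N6 are gone in the ring. The drawing leaves open the energy along the path and the place of the transition state.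

Two conventions apply from here on. Unless the sentence names something else, read every energy as electronic energy at B3LYP-D3(BJ)/def2-SVP in the gas phase and every barrier as measured from the complex of the two partners. The bond orders are of Wiberg's kind, in the IAO basis.

The atoms to watch along the path are C1 with C3 and N6 with C2. At 2% of the stretch of the path in which the bonds change, the electronic energy at B3LYP-D3(BJ)/def2-SVP in the gas phase is 8.7 kcal/mol above the complex of the two partners, with C1-C3 at 2.65 Å (bond order 0.06), N6-C2 at 2.59 Å (0.06).

Where does the transition state lie? The transition state comes at 32% of the stretch of the path in which the bonds change. How far have the two forming bonds come at that place? The two forming bonds have made 26% of their change in bond order at the transition state, on average: by that measure (under 40% early, over 60% late) it is early; where it lies on the way, in per cent of the stretch, is another measure. Along the path the bonds change in one stage.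

How high is the barrier? The calculation gives a 16.5 kcal/mol barrier above the complex of the two partners, in electronic energy at B3LYP-D3(BJ)/def2-SVP in the gas phase, beside an 18.4 kcal/mol barrier above the complex of the two partners, in electronic energy at ωB97M-V/def2-TZVP//B3LYP-D3(BJ)/def2-SVP in the gas phase. C1-C3 and N6-C2 are the bonds to read at the transition state: at 32% of the stretch of the path in which the bonds change, the electronic energy at B3LYP-D3(BJ)/def2-SVP in the gas phase is 16.5 kcal/mol above the complex of the two partners, with C1-C3 at 2.27 Å (bond order 0.30), N6-C2 at 2.31 Å (0.27).

The point at 32% of that stretch is not the path's end: its energy stands 67.0 kcal/mol above the minimum at the product end of the path. The step has a reaction energy that comes to -50.5 kcal/mol between the minima at the two ends of the path, in electronic energy at B3LYP-D3(BJ)/def2-SVP in the gas phase.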